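Start with what you can read off the drawing: `CS[C:5](=[S:9])[O:6][C@@H:7](C)[CH2:3]C(C)C>>CS[C:5]([SH:9])=[O:6].CC(C)/[CH:3]=[CH:7]/C`. Which groups sit on the reacting atoms? C5 carries the methylthio group, the thiocarbonyl sulfur S9 and the oxygen O6. C7 carries a methyl group and is bonded to O6. Its neighbour C3 carries an isopropyl group and the hydrogen H3.

The step drawn here, read from left to right, is a Chugaev elimination.

Which bonds change? The H3-S9 bond forms. The H3-C3 and C7-O6 bonds break. C3-C7 rises to a double bond, O6-C5 rises to a double bond, and C5-S9 drops to a single bond. At the transition state the reacting atoms form a ring of six atoms.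

What can you reason from the structures alone? The forecaster pictured a cyclic hydrogen transfer coupled to carbon-oxygen cleavage with no charges and no catalyst. The forecaster reasoned that the soft sulfur should accept the hydrogen readily. For the whole step, the forecaster reasoned that the loss of a carbon-hydrogen and a carbon-oxygen sigma bond should be weighed against the gain of a carbon-carbon pi bond and a sulfur-hydrogen bond. It reasoned that turning a weak carbon-sulfur double bond into a strong carbon-oxygen double bond should count heavily in that balance.

So how high is the climb? The level is ωB97M-V/def2-TZVP//B3LYP-D3(BJ)/def2-SVP in the gas phase and the energies are given in electronic energy, unless something else is named; a barrier is counted from the reactant at its lowest located minimum. The calculation gives a 40.2 kcal/mol barrier in electronic energy above the reactant at its lowest located minimum at ωB97M-V/def2-TZVP//B3LYP-D3(BJ)/def2-SVP in the gas phase. The blind forecast of 36.0 kcal/mol for the barrier in electronic energy above the reactant at its lowest located minimum at ωB97M-V/def2-TZVP//B3LYP-D3(BJ)/def2-SVP in the gas phase was 4.2 kcal/mol too low.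

Is that the only number you can quote for this saddle point? Put in the vibrations and you have a 35.8 kcal/mol barrier in electronic energy with zero-point energy above the reactant at its lowest located minimum at ωB97M-V/def2-TZVP//B3LYP-D3(BJ)/def2-SVP in the gas phase. The enthalpy of activation is the heat needed to bring a mole of reactant to the transition state at constant pressure, thermal motion included. Here you find a 36.0 kcal/mol barrier in enthalpy above the reactant at its lowest located minimum at ωB97M-V/def2-TZVP//B3LYP-D3(BJ)/def2-SVP in the gas phase.

And free energy? You get a 35.2 kcal/mol barrier in free energy (harmonic, 1 atm) above the reactant at its lowest located minimum at ωB97M-V/def2-TZVP//B3LYP-D3(BJ)/def2-SVP in the gas phase. Switch the standard state and you read a 35.2 kcal/mol barrier in free energy (harmonic, 1 M) above the reactant at its lowest located minimum at ωB97M-V/def2-TZVP//B3LYP-D3(BJ)/def2-SVP in the gas phase. Now treat the low modes differently: that brings a 35.4 kcal/mol barrier in free energy (low modes after Grimme, 1 atm) above the reactant at its lowest located minimum at ωB97M-V/def2-TZVP//B3LYP-D3(BJ)/def2-SVP in the gas phase. One last switch of standard state leaves you with a 35.4 kcal/mol barrier in free energy (low modes after Grimme, 1 M) above the reactant at its lowest located minimum at ωB97M-V/def2-TZVP//B3LYP-D3(BJ)/def2-SVP in the gas phase.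

Where does the step lead? The path has a reaction energy of 6.5 kcal/mol in electronic energy between the minima at the two ends of the path at ωB97M-V/def2-TZVP//B3LYP-D3(BJ)/def2-SVP in the gas phase. It also has a reaction energy of 6.2 kcal/mol in electronic energy between the minima at the two ends of the path at B3LYP-D3(BJ)/def2-SVP in the gas phase. The products come with a reaction energy of 14.3 kcal/mol in electronic energy between the separate, relaxed molecules of the two sides at ωB97M-V/def2-TZVP//B3LYP-D3(BJ)/def2-SVP in the gas phase. The blind forecast of 3.0 kcal/mol for the reaction energy in electronic energy between the separate, relaxed molecules of the two sides at ωB97M-V/def2-TZVP//B3LYP-D3(BJ)/def2-SVP in the gas phase was 11.3 kcal/mol too low.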